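Reacting atoms in `CC(C)(C)C=[C:1]=[O:7].CO[CH:4]=[C:9]=O>>CO[C@@H:4]1/[C:1](=C/C(C)(C)C)[O:7][C:9]1=O`: a tert-butyl group next to C1, a methoxy group right on C4. As drawn, from left to right, this step is a [2+2] cycloaddition of two ketenes to a 4-alkylidene beta-lactone (the diketene type).

Now each molecule. In `CC(C)(C)C=[C:1]=[O:7]`, C1 is the central ketene carbon, doubly bonded to O7 on one side and, on the other, to a carbon carrying one hydrogen and the tert-butyl group. In `CO[CH:4]=[C:9]=O`, C4 is the end carbon of the ketene, carrying one hydrogen and the methoxy group through its oxygen. C4 is doubly bonded to C9, the central carbon, whose other double bond goes to an unlabelled oxygen.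

The product `CO[C@H:4]1[C:9](=O)[O:7]/[C:1]1=C\C(C)(C)C` holds every atom of both ketenes and has a four-membered ring. Two bonds form. C4-C1 is a new bond between the methoxy-bearing carbon and the central carbon of the tert-butyl ketene. C9-O7 is a new bond between the other central carbon and the oxygen of that same ketene. C4-C9 drops to a single bond. C1-O7 drops to a single bond.

In the ring, C4 is a stereocentre, drawn as one configuration. C9 is the lactone carbonyl carbon, O7 the ring oxygen, and C1 carries the exocyclic double bond to the tert-butyl-bearing carbon.

One set of geometries, optimised at B3LYP-D3(BJ)/def2-SVP, serves both levels; the comparison is of electronic energies in the gas phase; reaction energies are differences between the separate, relaxed molecules of the two sides. The reaction energy of this step is -36.1 kcal/mol at M06-2X/def2-TZVP, -37.8 kcal/mol at ωB97M-V/def2-TZVP; that is a shift of -1.7 kcal/mol. For this class (134 counted steps), shifts run from -2.5 kcal/mol to -1.3 kcal/mol in eight cases of ten, with a median of -1.9 kcal/mol; not among those counted, this step lies inside that span. With a further step of this class in hand, the reaction energy at ωB97M-V/def2-TZVP is estimated as the one at M06-2X/def2-TZVP less 1.9 kcal/mol, usually to within 0.6 kcal/mol, that span's farthest reach from its median; the margin tells how well the one level can stand in for the other in this class, not how accurate either is. This step by the rule: -36.1 kcal/mol less 1.9 kcal/mol comes to -38.0 kcal/mol, against -37.8 kcal/mol at ωB97M-V/def2-TZVP, 0.2 kcal/mol away, inside the margin.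

How often such an estimate holds was counted on some computed cases of the class; for further cases it may hold less often.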